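Which of the two carbon bridges leaves when this oxygen-bridged bicycle falls apart?

Good question. Let us start from the molecule, the same one on both routes: `FC(F)(F)[C:7]1=[C:4](C(F)(F)F)[C@@:9]2(C3CC3)O[C@@H:2]1[CH:1]=[CH:8]2`. Read it atom by atom. C9 carries the cyclopropyl group and C2 carries a hydrogen. These two bridgehead carbons are joined through the oxygen, and they are also joined by two carbon bridges. One bridge runs through C4 and C7, a double bond with a trifluoromethyl group on each carbon. The other runs through C8 and C1, a double bond with a hydrogen on each carbon. The fork lies in which of these two bridges departs.

The first route is drawn like this: `FC(F)(F)[C:7]1=[C:4](C(F)(F)F)[C@@:9]2(C3CC3)O[C@@H:2]1[CH:1]=[CH:8]2>>FC(F)(F)[C:7]#[C:4]C(F)(F)F.C1CC1[c:9]1o[cH:2][cH:1][cH:8]1`. C9-C4 and C2-C7 break. The bridge with the trifluoromethyl groups leaves as the alkyne `FC(F)(F)C#CC(F)(F)F`, and the remaining atoms stay behind as the furan `c1coc(C2CC2)c1`.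

The second route is drawn like this: `FC(F)(F)[C:7]1=[C:4](C(F)(F)F)[C@:9]2(C3CC3)O[C@H:2]1[CH:1]=[CH:8]2>>FC(F)(F)[c:7]1[c:4](C(F)(F)F)[c:9](C2CC2)o[cH:2]1.[CH:8]#[CH:1]`. Either enantiomer can take either route, so it does not matter that this drawing starts from the mirror image of the bicycle shown earlier. Here C9-C8 and C2-C1 break. The bridge with the two hydrogens leaves as `C#C`, and the trifluoromethyl groups stay on the furan `FC(F)(F)c1coc(C2CC2)c1C(F)(F)F`. On both routes the oxygen and the two bridgehead carbons end up in the furan ring.

That leaves three questions open. How high is the barrier on each route? In what do the two transition states differ? And what energy separates the starting molecule from each pair of products?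

Take the barriers now, and begin with the convention: barriers are counted from the reactant at its lowest located minimum; unless something else is named they are given in electronic energy, in the gas phase, at ωB97M-V/def2-TZVP//B3LYP-D3(BJ)/def2-SVP. With that in place, here are the two routes side by side. Going from the loss of more substituted bridge path to the loss of less substituted bridge path raises the barrier in electronic energy above the reactant at its lowest located minimum at ωB97M-V/def2-TZVP//B3LYP-D3(BJ)/def2-SVP in the gas phase by 2.9 kcal/mol, from 37.3 kcal/mol to 40.2 kcal/mol. On the question you asked, the loss of more substituted bridge path is favoured over the loss of less substituted bridge path, of the paths computed.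

What sets the two transition states apart? A word on the terms comes in here: the charges are IAO charges and the bond orders are of Wiberg's kind, in the IAO basis, at B3LYP-D3(BJ)/def2-SVP. Begin with what they share: the two paths are about the same in the mean share of their change in bond order that the two breaking bonds have made, the charge on C9 and the charge on C2, all at the transition state.

Now for what differs. One thing to ask is how evenly the two breaking bonds go on each route. Here the synchronicity at the transition state of the loss of less substituted bridge path, 0.96, is larger than that at the transition state of the loss of more substituted bridge path, 0.89. On the route that sheds the bridge with the two hydrogens, the two bonds can be named: C9-C8 and C2-C1 are about equally far along at the transition state of the loss of less substituted bridge path.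

Next, look at the two carbons of the departing bridge, which carry different groups on the two routes. On the route that sheds the trifluoromethyl groups, the calculation has a charge of -0.09 e on C7 at the transition state of the loss of more substituted bridge path alongside a charge of -0.13 e on C4. On the other route, the departing carbons carry a charge of -0.21 e on C1 at the transition state of the loss of less substituted bridge path and a charge of -0.21 e on C8.

Now turn to the other side of each barrier, the separated products. Setting the two product pairs next to each other, the reaction energy in electronic energy between the separate, relaxed molecules of the two sides at ωB97M-V/def2-TZVP//B3LYP-D3(BJ)/def2-SVP in the gas phase on the loss of more substituted bridge path, 27.0 kcal/mol, is higher than that on the loss of less substituted bridge path, 14.7 kcal/mol.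

Finally, take the two transition states once more, this time with the energies from the geometry calculation: the barrier in electronic energy above the reactant at its lowest located minimum at B3LYP-D3(BJ)/def2-SVP in the gas phase on the loss of more substituted bridge path, 31.1 kcal/mol, is lower than that on the loss of less substituted bridge path, 35.4 kcal/mol.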